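`CC[C:8]1=[CH:2][CH:9]=[CH:7]C1.N#C/[CH:3]=[CH:1]/Cl`

Two bonds have to be made: C8-C3 forms and C7-C1 forms. Nothing is cut outright. Within the carbon frame, C8-C2 drops to a single bond, C9-C7 drops to a single bond, C3-C1 drops to a single bond, and C2-C9 rises to a double bond.

Who brings which atoms? The diene `CC[C:8]1=[CH:2][CH:9]=[CH:7]C1` is a five-membered carbocycle that carries an ethyl group on C8; with labels it reads `CC[C:8]1=[CH:2][CH:9]=[CH:7]C1`. The alkene `N#C/[CH:3]=[CH:1]/Cl` has the cyano group on C3 and the chlorine on C1, written with labels as `N#C/[CH:3]=[CH:1]/Cl`. The cyano-bearing carbon is joined to the ethyl-bearing carbon, and the chlorine-bearing carbon to C7.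

What comes out? The product `CC[C@@:8]12[CH:2]=[CH:9][C@@H:7](C1)[C@@H:1](Cl)[C@@H:3]2C#N` is a bicycle in which the methylene group of the old ring bridges C8 and C7.

What does the saddle point look like? The reacting atoms form a ring of six atoms there, and the approach is endo. This saddle point and the minima on both sides of it were optimised at B3LYP-D3(BJ)/def2-SVP in the gas phase; every other level named below is a single point on those geometries.

How high is the barrier, and what number does each of the other levels attach to it? A convention comes before any energy: unless something else is named, an energy here is an electronic energy at B3LYP-D3(BJ)/def2-SVP in the gas phase, and a barrier is counted from the separated molecules. On the geometry's own level, the calculation finds a barrier of 8.2 kcal/mol in electronic energy above the separated molecules at B3LYP-D3(BJ)/def2-SVP in the gas phase.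

What comes out on the same geometries once the dispersion term is left out of the name? The answer is a barrier of 19.7 kcal/mol in electronic energy above the separated molecules at B3LYP/def2-SVP//B3LYP-D3(BJ)/def2-SVP in the gas phase.

And with the other basis set? Here the result is a barrier of 7.3 kcal/mol in electronic energy above the separated molecules at B3LYP-D3(BJ)/6-31G(d)//B3LYP-D3(BJ)/def2-SVP in the gas phase.

And with the remaining level? The computed value is a barrier of 10.6 kcal/mol in electronic energy above the separated molecules at M06-2X/6-311+G(d,p)//B3LYP-D3(BJ)/def2-SVP in the gas phase.

What is set free on the way to the bicycle? The geometry's own level has a reaction energy of -29.8 kcal/mol in electronic energy between the separate, relaxed molecules of the two sides at B3LYP-D3(BJ)/def2-SVP in the gas phase. On the same geometries the three other levels return, in the same order of levels, a reaction energy of -19.0 kcal/mol in electronic energy between the separate, relaxed molecules of the two sides at B3LYP/def2-SVP//B3LYP-D3(BJ)/def2-SVP in the gas phase, a reaction energy of -31.1 kcal/mol in electronic energy between the separate, relaxed molecules of the two sides at B3LYP-D3(BJ)/6-31G(d)//B3LYP-D3(BJ)/def2-SVP in the gas phase and a reaction energy of -34.3 kcal/mol in electronic energy between the separate, relaxed molecules of the two sides at M06-2X/6-311+G(d,p)//B3LYP-D3(BJ)/def2-SVP in the gas phase.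

How does each barrier stand against that of the geometry's own level? In electronic energy in the gas phase, the change from B3LYP-D3(BJ)/def2-SVP to B3LYP/def2-SVP//B3LYP-D3(BJ)/def2-SVP raises the barrier, counted from the separated molecules, by 11.4 kcal/mol. In electronic energy in the gas phase, the change from B3LYP-D3(BJ)/def2-SVP to B3LYP-D3(BJ)/6-31G(d)//B3LYP-D3(BJ)/def2-SVP moves the barrier, counted from the separated molecules, by 0.9 kcal/mol, which counts as about the same. In electronic energy in the gas phase, the change from B3LYP-D3(BJ)/def2-SVP to M06-2X/6-311+G(d,p)//B3LYP-D3(BJ)/def2-SVP raises the barrier, counted from the separated molecules, by 2.4 kcal/mol.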